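Start with what is drawn. `C[C:5](=[CH2:2])/[CH:6]=[CH:8]/c1ccccc1.N#C[C:9]#[C:1]C#N>>C[C:5]1=[CH:6][C@@H:8](c2ccccc2)[C:1](C#N)=[C:9](C#N)[CH2:2]1` On the left, C5 carries a methyl group and is double-bonded to the methylene end C2. C5 is joined by a single bond to C6, and C6 is double-bonded to C8, which carries a phenyl group. In the other molecule, C9 and C1 are joined by a triple bond, and each of them carries a cyano group. The two outer carbons of the first molecule differ: C2 bears two hydrogens, C8 one hydrogen and the phenyl group.

As drawn, from left to right, this step is a Diels-Alder reaction with an alkyne as the dienophile.

The drawing tells which bonds have to change. Two bonds form, C2-C9 and C8-C1, and they close a ring of six carbon atoms in the product. C5-C6 rises to a double bond, while C2-C5 and C6-C8 each drop to a single bond. C9-C1 is drawn triple on the left and double on the right. In the product the methyl group still stands on C5, the phenyl group on C8, and the cyano groups on C1 and C9.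

The drawing gives no energy, and the word barrier alone names no single figure. What has to be known before a figure means anything? Which kind of energy is meant, and counted from which zero? At which level, and in which medium? How far does the figure move when the level or the medium is changed?

The level is ωB97M-V/def2-TZVP//B3LYP-D3(BJ)/def2-SVP in the gas phase, the energies are given in electronic energy and a barrier is counted from the separated molecules, unless something else is named. How high, then, is the saddle point? The calculation finds a 14.1 kcal/mol barrier in electronic energy above the separated molecules at ωB97M-V/def2-TZVP//B3LYP-D3(BJ)/def2-SVP in the gas phase.

A sceptic does not stop at one figure. What do other levels make of the same saddle point? Level after level on the same structures (the saddle point and the minima on both sides, from B3LYP-D3(BJ)/def2-SVP), the barrier in electronic energy above the separated molecules in the gas phase reads 8.0 kcal/mol at B3LYP-D3(BJ)/def2-SVP, 12.6 kcal/mol at M06-2X/6-311+G(d,p), 14.5 kcal/mol at M06-2X/def2-TZVP and 14.1 kcal/mol at ωB97M-V/def2-TZVP.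

What does each departure from the level of the geometries amount to, taken singly? In electronic energy in the gas phase, the change from B3LYP-D3(BJ)/def2-SVP to M06-2X/6-311+G(d,p)//B3LYP-D3(BJ)/def2-SVP raises the barrier, counted from the separated molecules, by 4.6 kcal/mol. Beside that, in electronic energy in the gas phase, the change from B3LYP-D3(BJ)/def2-SVP to M06-2X/def2-TZVP//B3LYP-D3(BJ)/def2-SVP raises the barrier, counted from the separated molecules, by 6.5 kcal/mol.

Every figure so far belongs to isolated molecules, so the medium needs testing too. What does a surrounding continuum do? The barrier, counted from the separated molecules, falls by 3.5 kcal/mol on the way from the gas phase into a conductor-like polarizable continuum model of acetonitrile, at B3LYP-D3(BJ)/def2-SVP, in electronic energy. Next, the barrier, counted from the separated molecules, falls by 3.3 kcal/mol on the way from the gas phase into the SMD (solvation model based on density) continuum model of acetonitrile, at B3LYP-D3(BJ)/def2-SVP, in electronic energy. Turning to a second solvent, the barrier, counted from the separated molecules, falls by 1.8 kcal/mol on the way from the gas phase into a conductor-like polarizable continuum model of toluene, at B3LYP-D3(BJ)/def2-SVP, in electronic energy. With that solvent's other model, the barrier, counted from the separated molecules, moves by 0.7 kcal/mol on the way from the gas phase into the SMD (solvation model based on density) continuum model of toluene, at B3LYP-D3(BJ)/def2-SVP, in electronic energy: the two values count as about the same.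

One question remains: where does the step lead, once the ring has closed?

The step shows a -59.3 kcal/mol reaction energy in electronic energy between the minima at the two ends of the path at B3LYP-D3(BJ)/def2-SVP in the gas phase.

The path has a -66.9 kcal/mol reaction energy in electronic energy between the minima at the two ends of the path at ωB97M-V/def2-TZVP//B3LYP-D3(BJ)/def2-SVP in the gas phase.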